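`CC(C)/[CH:4]=[S+:1]/[O-:3].COC(=O)[CH:6]=[CH2:2]>>COC(=O)[C@H:6]1[C@H:4](C(C)C)[S:1][O:3][CH2:2]1`

`CC(C)/[CH:4]=[S+:1]/[O-:3].C[CH:6]=[CH2:2]>>CC(C)[C@H:4]1[S:1][O:3][CH2:2][C@@H:6]1C`

Read from left to right, both reactions drawn here are of one class: each is a 1,3-dipolar cycloaddition of a sulfine (a thiocarbonyl oxide) to an alkene.

The single change between the two structures is the group on C6: a methoxycarbonyl group in the methoxycarbonyl member, a methyl group in the methyl member. This group sits directly on a reacting atom, C6 being one of the two alkene carbons. The sulfine is the same molecule in both reactions: a central sulfur S1, doubly bonded to carbon C4 and singly bonded to oxygen O3, with a positive formal charge on S1 and a negative one on O3. C4 also bears a hydrogen and an isopropyl group. The alkene is methyl acrylate in the methoxycarbonyl member and propene in the methyl member; its double bond joins C6 to the methylene end C2. In both reactions two bonds form, C4-C6 and O3-C2. The C4-S1 double bond drops to a single bond, and the C6-C2 double bond drops to a single bond; no atom leaves either molecule. Each product is an uncharged, saturated five-membered ring running S1, O3, C2, C6, C4, with sulfur and oxygen as neighbours. C4 carries the isopropyl group and C6 the varied group, and both carbons are stereocentres.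

A barrier means, for both members, the height above the separated molecules; no lower barrier is named where the two lie within 1.0 kcal/mol; every barrier below is an electronic energy in the gas phase; one set of geometries, from B3LYP-D3(BJ)/def2-SVP, serves both levels. Each member's transition state is the exo one; the endo paths are not compared here. At B3LYP-D3(BJ)/def2-SVP, the methoxycarbonyl member has a barrier of 4.4 kcal/mol and the methyl member one of 11.6 kcal/mol, a gap of 7.2 kcal/mol with the methoxycarbonyl member as the lower. The barriers at ωB97M-V/def2-TZVP are 16.5 kcal/mol for the methoxycarbonyl member and 22.5 kcal/mol for the methyl member: the two lie 6.0 kcal/mol apart, and the methoxycarbonyl member has the lower barrier. From B3LYP-D3(BJ)/def2-SVP to ωB97M-V/def2-TZVP the methoxycarbonyl member's barrier moves by +12.1 kcal/mol and the methyl member's by +10.9 kcal/mol; taken as the methyl member's barrier less the methoxycarbonyl member's, the gap is +7.2 kcal/mol at B3LYP-D3(BJ)/def2-SVP and +6.0 kcal/mol at ωB97M-V/def2-TZVP, a move of 1.2 kcal/mol. Across 435 counted pairs of 354 reactions in this class, barriers move by 11.6 kcal/mol in the median, gaps by 0.7 kcal/mol, each taken without its sign; in eight of ten pairs the gap moves by 1.1 kcal/mol at most; where the gap is called at B3LYP-D3(BJ)/def2-SVP, in 296 pairs, the order holds at ωB97M-V/def2-TZVP in 248, turns in none and is too close to call in 48; the count takes in this pair too. Where a further pair of the class comes in, carry the gap over from B3LYP-D3(BJ)/def2-SVP to ωB97M-V/def2-TZVP unchanged and allow 1.1 kcal/mol, which covers eight cases of ten; against a gap's 0.7 kcal/mol, a barrier's own median move is 11.6 kcal/mol: twice as much or more; the 1.1 kcal/mol comes from the spread of the gaps' moves and says nothing of the error of either level. The gap of this pair moves by 1.2 kcal/mol, which lies beyond the 1.1 kcal/mol that covers eight cases of ten; and the order stands: the lower barrier is the methoxycarbonyl member's at B3LYP-D3(BJ)/def2-SVP and at ωB97M-V/def2-TZVP.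

How often such an estimate holds was counted on some computed cases of the class; for further cases it may hold less often.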